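A chlorine and a short chain ending in an aldehyde group share one ring carbon in this drawing: `O=CC[C@:5]1([Cl:1])[N:3]=[N:2]1>>O=CC[C:5][Cl:1].[N:3]#[N:2]`. As drawn, from left to right, this step is a loss of dinitrogen from a diazirine to a carbene.

Take the left side, `O=CC[C:5]1([Cl:1])[N:3]=[N:2]1`, atom by atom. Its ring has three atoms, one carbon and two nitrogens, and a double bond joins the two nitrogens. The ring carbon is C5, and the nitrogens are N2 and N3. C5 carries four bonds: one to N3, one to N2, one to Cl1 and one to a methylene carbon. That methylene carbon has two hydrogens, and its other neighbour is the aldehyde carbon, which bears one hydrogen and a double bond to oxygen. The aldehyde group therefore stands one carbon away from C5. The two nitrogens are alike as drawn: each has one bond to C5 and the double bond to its neighbour, and neither bears a hydrogen. No formal charge is drawn on any atom, on either side.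

One molecule stands on the left and two stand on the right. Two bonds break in this step, C5-N3 and C5-N2, and the ring is gone with them. N3-N2 rises to a triple bond, and that pair of atoms departs as dinitrogen, `N#N`. No bond forms between atoms that were apart. C5-Cl1 is drawn single on both sides. The methylene carbon and the aldehyde group are drawn the same on both sides, and no hydrogen moves. What is new on the right, in `O=CC[C:5][Cl:1]`, is C5 with two neighbours: Cl1 and the methylene carbon.

In this class one molecule passes through the saddle point; level, geometries and harmonic frequencies: B3LYP-D3(BJ)/def2-SVP; an ideal gas, 298.15 K, 1 atm; barriers count from the reactant at its lowest located minimum. Added here are the changes in zero-point energy and thermal enthalpy and the entropy term, which is minus the temperature times the change in entropy. The barrier goes from 32.9 kcal/mol in electronic energy to 30.6 kcal/mol in free energy: by -2.3 kcal/mol. The entropy term alone comes to -0.3 kcal/mol: a single molecule keeps its translation and nearly all its rotation on the way to the saddle point. Four in five of 53 counted reactions of the class show a correction from -2.8 kcal/mol to -1.3 kcal/mol, median -2.1 kcal/mol; here it lies inside that range. A margin of 0.8 kcal/mol around the electronic barrier less 2.1 kcal/mol took in at least four in five of these reactions: keep it for a further reaction. What the median correction gives here, 30.8 kcal/mol, misses the computed 30.6 kcal/mol by 0.2 kcal/mol: inside the margin.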